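`C1C[C:9]([CH-:5][N+:6](C2CC2)=[CH2:4])=[C:8]([CH3:7])C1>>C1C/[C:9](=[CH:5]/[N:6](C2CC2)[CH3:4])[C:8](=[CH2:7])C1`

`C[N+:6](=[CH2:4])[CH-:5][C:9]1=[C:8]([CH3:7])CCC1>>C[N:6]([CH3:4])/[CH:5]=[C:9]1/CCC[C:8]1=[CH2:7]`

The two reactions shown share their class: either one, taken from left to right as drawn, is a [1,6] shift of hydrogen from a methyl group, cis to the dipole on the far carbon of the vinyl group, to the methylene end of a vinyl azomethine ylide, giving an N-methyl-1-aminodiene.

The single change between the two structures is the group on N6: N6 bears a cyclopropyl group in the cyclopropyl member and a methyl group in the methyl member. On the left-hand side of each reaction stands the ylide. N6 carries a formal positive charge and a double bond to the methylene carbon C4, while C5, its neighbour in the chain, carries a formal negative charge. C5 is bonded to C9, one carbon of the double bond in a five-membered ring; the other carbon of that double bond, C8, bears the methyl carbon C7, which holds H7. On the right-hand side of each stands an aminodiene with no formal charges. H7-C4 forms, so C4 becomes a methyl carbon on N6, and H7-C7 breaks, which leaves C7 as a methylene end on C8. C7-C8 and C9-C5 each rise to a double bond; C8-C9 and N6-C4 each drop to a single bond. On both sides the changed group is bonded to N6, an end of N6-C4 and the neighbour of C4, which holds the former H7 on the right-hand side. C7, which holds H7 on the left-hand side, stands at the other end of the chain N6, C5, C9, C8, C7.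

Neither the kind of energy nor the medium changes: each number is an electronic reaction energy in the gas phase; one definition serves both members: right-hand side less left-hand side, taken between the reactant and the product, each at its lowest located minimum; which member has the lower, that is the more negative, reaction energy is said only for differences above 1.0 kcal/mol; reactants and products keep the structures optimised at B3LYP-D3(BJ)/def2-SVP, at whichever level their energy is computed.

At B3LYP-D3(BJ)/def2-SVP the cyclopropyl member shows a reaction energy of -21.6 kcal/mol, the methyl member one of -19.6 kcal/mol; the two differ by 2.0 kcal/mol, with the cyclopropyl member the lower.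

At ωB97M-V/def2-TZVP the reaction energy of the cyclopropyl member is -27.1 kcal/mol and that of the methyl member -24.4 kcal/mol; the cyclopropyl member's reaction energy is the lower of the two, by 2.7 kcal/mol.

The difference, the methyl member's reaction energy less the cyclopropyl member's, is itself a reaction energy: that of a formal exchange, the methyl member's reaction run forwards and the cyclopropyl member's run backwards.

Putting ωB97M-V/def2-TZVP in place of B3LYP-D3(BJ)/def2-SVP shifts the cyclopropyl member's reaction energy by -5.5 kcal/mol and the methyl member's by -4.8 kcal/mol; the difference between the two changes by 0.7 kcal/mol, from +2.0 kcal/mol to +2.7 kcal/mol.

Within the class (58 counted pairs from 63 reactions), signs aside, the median is 4.7 kcal/mol for a reaction energy's shift and 0.6 kcal/mol for a difference's change, and 1.1 kcal/mol bounds the change in eight pairs out of ten; of 51 pairs with a lower member at B3LYP-D3(BJ)/def2-SVP, that member is still the lower at ωB97M-V/def2-TZVP in 48, the other one in none, and the call is too close in 3; this pair is one of the pairs counted for the class.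

Given a further pair from this class, no correction is applied: the difference at B3LYP-D3(BJ)/def2-SVP is taken over at ωB97M-V/def2-TZVP, and eight times out of ten that misses by 1.1 kcal/mol or less; in 48 of the 51 ranked pairs the lower member stays the same; one reaction energy alone shifts by 4.7 kcal/mol in the median, at least double the 0.6 kcal/mol of a difference; the accuracy of either level is not what these counts test.

This pair: a change of 0.7 kcal/mol in the difference, within the 1.1 kcal/mol that covers eight pairs in ten; and the cyclopropyl member keeps the lower reaction energy from B3LYP-D3(BJ)/def2-SVP to ωB97M-V/def2-TZVP.

How often such an estimate holds was counted on some computed cases of the class; for further cases it may hold less often.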